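`CC[C:8](C(=O)OC)=[N+:1]=[N-:2].C[C:7]#[CH:4]`

One reactant has an ethyl group and a methyl ester group on C8, and the two nitrogens N1 and N2 stand on that carbon as a chain. The other has a methyl group on C7 and one hydrogen on C4. The step as drawn is `CC[C:8](C(=O)OC)=[N+:1]=[N-:2].C[C:7]#[CH:4]>>CC[C@@:8]1(C(=O)OC)[N:1]=[N:2][CH:4]=[C:7]1C`.

As drawn, from left to right, this step is a 1,3-dipolar cycloaddition of a diazo compound to an alkyne.

Which bonds must change? C8-C7 forms and N2-C4 forms, and in the product these two new bonds close a ring of five atoms. C8-N1 drops to a single bond. C7-C4 is a triple bond in the reactant and a double bond in the product.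

What shape does the saddle point take? The saddle point and the minima on both sides were optimised at B3LYP-D3(BJ)/def2-SVP. In the optimised saddle point the reacting atoms form a ring of five atoms. It is s-trans: the non-reacting carbonyl group on C8 has its oxygen on the side of its bond to C8 away from the double bond C8-N1. Each further level is a single point on those structures.

How high is the barrier at the level of the optimisation, and what is the reaction energy? The setting, unless another is named: electronic energy, B3LYP-D3(BJ)/def2-SVP, the gas phase; a barrier is measured from the separated molecules. The calculation gives a barrier of 14.8 kcal/mol at B3LYP-D3(BJ)/def2-SVP in the gas phase, in electronic energy, above the separated molecules. The reaction comes with a -45.4 kcal/mol reaction energy at B3LYP-D3(BJ)/def2-SVP in the gas phase, in electronic energy, between the separate, relaxed molecules of the two sides.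

Which numbers come from B3LYP-D3(BJ)/def2-TZVP, where only the basis set differs? This single point has a barrier of 18.1 kcal/mol at B3LYP-D3(BJ)/def2-TZVP//B3LYP-D3(BJ)/def2-SVP in the gas phase, in electronic energy, above the separated molecules. In electronic energy in the gas phase, the change from B3LYP-D3(BJ)/def2-SVP to B3LYP-D3(BJ)/def2-TZVP//B3LYP-D3(BJ)/def2-SVP raises the barrier, counted from the separated molecules, by 3.3 kcal/mol. For the reaction as a whole it has a -39.5 kcal/mol reaction energy at B3LYP-D3(BJ)/def2-TZVP//B3LYP-D3(BJ)/def2-SVP in the gas phase, in electronic energy, between the separate, relaxed molecules of the two sides.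

And B3LYP/6-31G(d)? Here the computed step has a barrier of 21.3 kcal/mol at B3LYP/6-31G(d)//B3LYP-D3(BJ)/def2-SVP in the gas phase, in electronic energy, above the separated molecules. In electronic energy in the gas phase, the change from B3LYP-D3(BJ)/def2-SVP to B3LYP/6-31G(d)//B3LYP-D3(BJ)/def2-SVP raises the barrier, counted from the separated molecules, by 6.5 kcal/mol. The two sides of the reaction stand apart by a -40.9 kcal/mol reaction energy at B3LYP/6-31G(d)//B3LYP-D3(BJ)/def2-SVP in the gas phase, in electronic energy, between the separate, relaxed molecules of the two sides.

Two levels remain. What does ωB97X-D/6-311+G(d,p) give? On those geometries the calculation comes to a barrier of 19.7 kcal/mol at ωB97X-D/6-311+G(d,p)//B3LYP-D3(BJ)/def2-SVP in the gas phase, in electronic energy, above the separated molecules. In electronic energy in the gas phase, the change from B3LYP-D3(BJ)/def2-SVP to ωB97X-D/6-311+G(d,p)//B3LYP-D3(BJ)/def2-SVP raises the barrier, counted from the separated molecules, by 4.9 kcal/mol. For the reaction it yields a -48.2 kcal/mol reaction energy at ωB97X-D/6-311+G(d,p)//B3LYP-D3(BJ)/def2-SVP in the gas phase, in electronic energy, between the separate, relaxed molecules of the two sides.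

What, finally, does ωB97X-D/def2-TZVP give? The saddle point there has a barrier of 21.5 kcal/mol at ωB97X-D/def2-TZVP//B3LYP-D3(BJ)/def2-SVP in the gas phase, in electronic energy, above the separated molecules. The reaction has a -46.0 kcal/mol reaction energy at ωB97X-D/def2-TZVP//B3LYP-D3(BJ)/def2-SVP in the gas phase, in electronic energy, between the separate, relaxed molecules of the two sides. In electronic energy in the gas phase, the change from B3LYP-D3(BJ)/def2-SVP to ωB97X-D/def2-TZVP//B3LYP-D3(BJ)/def2-SVP raises the barrier, counted from the separated molecules, by 6.7 kcal/mol.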